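Which bonds change in `C[C:2]#[CH:7].C1CCC([S:5][OH:6])C1>>C/[CH:2]=[CH:7]/[S@:5](C1CCCC1)=[O:6]`, and what stands on each side?

Two bonds have to be made, C2-H6 and C7-S5, and one has to be broken, O6-H6. As drawn, from left to right, this step is a syn addition of a sulfenic acid to an alkyne over five centres, giving the vinyl sulfoxide. Two molecules stand on the left. One is propyne, an alkyne of three carbons: C2 and C7 share the triple bond, the methyl group stands on C2, and a hydrogen stands on the terminal carbon C7. The other is cyclopentanesulfenic acid: S5 is bonded to a carbon of the cyclopentyl ring and to O6, and O6 carries H6. One molecule stands on the right, the vinyl sulfoxide. H6 leaves O6 and passes to C2, and S5 gains its new bond to C7. C2-C7 is a double bond in the product, drawn with the methyl group and S5 on opposite sides. The sulfur-oxygen bond, a single line in the acid, is drawn as a double line in the sulfoxide. S5 carries the ring, O6 and C7 there, and the drawing gives this sulfur a defined configuration.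

The geometries come from B3LYP-D3(BJ)/def2-SVP and stay the same at both levels; the comparison is of electronic energies in the gas phase; reaction energies are differences between the separate, relaxed molecules of the two sides. This step's reaction energy reads -21.3 kcal/mol at B3LYP/def2-SVP and -27.7 kcal/mol at B3LYP-D3(BJ)/def2-SVP: the reaction energy shifts by -6.4 kcal/mol. Within the class, over 289 counted steps, shifts run from -9.7 kcal/mol to -5.6 kcal/mol in eight cases of ten, with a median of -7.2 kcal/mol; this step is among those counted and lies inside that span. Given a further step of the class, the class's rule gives its reaction energy at B3LYP-D3(BJ)/def2-SVP as the one at B3LYP/def2-SVP less 7.2 kcal/mol, usually to within 2.5 kcal/mol (how far the span above reaches from its median); what the margin covers is the shift's spread among the counted steps, not the error of either level. Applied to this step, the rule turns -21.3 kcal/mol into -28.5 kcal/mol (less 7.2 kcal/mol); the calculation at B3LYP-D3(BJ)/def2-SVP has -27.7 kcal/mol; 0.8 kcal/mol apart, inside the margin.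

How often such an estimate holds was counted on some computed cases of the class; for further cases it may hold less often.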